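The bonds to make and break stand in the drawn reaction, `CC(=O)[N-:9]/[N+:5](C)=[N:1]/C.Br[C:7]#[CH:3]>>CC(=O)[N:9]1[N:5](C)[N:1](C)[C:7](Br)=[CH:3]1`: N1-C7 and N9-C3 are new on the product side, and each pair of atoms bonded on the left is still bonded on the right. As drawn, from left to right, this step is a 1,3-dipolar cycloaddition of an azimine to an alkyne. The azimine, `C/[N:1]=[N+:5](\C)[N-:9]C(C)=O`, is an open chain of three nitrogens, N9, N5 and N1. N9 carries the formal negative charge and an acetyl group. N5, in the middle of the chain, carries the formal positive charge and a methyl group, and it is double-bonded to N1, which bears the second methyl group. The alkyne, `[CH:3]#[C:7]Br`, is bromoacetylene: C7 carries the bromine, C3 carries the hydrogen, and a triple bond joins them. The product, `CC(=O)[N:9]1[CH:3]=[C:7](Br)[N:1](C)[N:5]1C`, is a neutral five-membered ring of three nitrogens and two carbons. N1-N5 drops to a single bond. C7-C3 is a double bond on the product side. The new bond N1-C7 joins the methyl-bearing end nitrogen to the bromine-bearing carbon, and the new bond N9-C3 joins the acetyl-bearing nitrogen to the hydrogen-bearing carbon. The two levels differ in how the energy is computed, not in the structures: the geometries are those of B3LYP-D3(BJ)/def2-SVP; reaction energies are differences between the separate, relaxed molecules of the two sides; the comparison is of electronic energies in the gas phase. This step's reaction energy reads -64.0 kcal/mol at M06-2X/def2-TZVP and -66.5 kcal/mol at ωB97M-V/def2-TZVP: a shift of -2.5 kcal/mol. In this class, with 413 steps counted, the shift has its median at -2.8 kcal/mol; -3.7 kcal/mol to -1.8 kcal/mol holds eight of ten; this step is among those counted and lies inside that span. Given a further step of the class, take 2.8 kcal/mol off its reaction energy at M06-2X/def2-TZVP to estimate the one at ωB97M-V/def2-TZVP; 1.0 kcal/mol is the margin (how far that span reaches from its median); what the margin covers is the shift's spread among the counted steps, not the error of either level. This step by the rule: -64.0 kcal/mol less 2.8 kcal/mol comes to -66.8 kcal/mol; at ωB97M-V/def2-TZVP the calculation gives -66.5 kcal/mol; the two values lie 0.3 kcal/mol apart, inside the margin.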